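Bonds to make and break in `CO[C-:4]([CH:8]=[CH2:7])[N+:6]#[C:3]C>>CO[C:4]1=[CH:8][CH2:7][C:3](C)=[N:6]1`: C3-C7 forms, and no bond breaks as drawn. C4-C8 rises to a double bond. C8-C7 drops to a single bond, and C3-N6 drops from a triple to a double bond. The step drawn here, read from left to right, is a 1,5-electrocyclisation of a C-vinyl nitrile ylide.

Reading the left side: C4 carries the methoxy group and the formal minus charge. C8 and C7 make up the vinyl group on C4, with C7 as its methylene end. N6 carries the formal plus charge and is bonded to C4 and to C3, and C3 carries a methyl group. The atoms C7, C8, C4, N6 and C3 form an open chain, and its two ends, C7 and C3, are the atoms that join. The product `CO[C:4]1=[CH:8][CH2:7][C:3](C)=[N:6]1` is a neutral molecule with a five-membered ring. That ring runs through C4, C8, C7, C3 and N6, with the methoxy group still on C4 and the methyl group still on C3.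

What I want to pin down for later is what "the barrier" means for this one saddle point. How high is it above the reactant? How far does the figure move on the same geometries when the level changes? How far does it move with a continuum medium around the molecule? And where does the step end up?

What follows is electronic energy at ωB97M-V/def2-TZVP on geometries from B3LYP-D3(BJ)/def2-SVP in the gas phase wherever nothing else is named, with each barrier counted from the reactant at its lowest located minimum. On that footing, closing the ring costs a 7.8 kcal/mol barrier in electronic energy above the reactant at its lowest located minimum at ωB97M-V/def2-TZVP//B3LYP-D3(BJ)/def2-SVP in the gas phase.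

Now keep the geometries and change only the level used for the energy. The barrier in electronic energy above the reactant at its lowest located minimum in the gas phase, always with the saddle point and the minima on both sides as optimised at B3LYP-D3(BJ)/def2-SVP, comes to 10.1 kcal/mol at B3LYP-D3(BJ)/def2-SVP, 8.9 kcal/mol at B3LYP-D3(BJ)/6-31G(d), 9.3 kcal/mol at PBE0-D3(BJ)/def2-SVP, 8.4 kcal/mol at PBE0-D3(BJ)/def2-TZVP and 7.8 kcal/mol at ωB97M-V/def2-TZVP. The level that made the geometries stands first in that row, and three shifts against it are worth keeping in these notes. First shift: set against B3LYP-D3(BJ)/def2-SVP, B3LYP-D3(BJ)/6-31G(d)//B3LYP-D3(BJ)/def2-SVP lowers the barrier, counted from the reactant at its lowest located minimum, by 1.2 kcal/mol, both in electronic energy in the gas phase. Second shift: set against B3LYP-D3(BJ)/def2-SVP, PBE0-D3(BJ)/def2-SVP//B3LYP-D3(BJ)/def2-SVP moves the barrier, counted from the reactant at its lowest located minimum, by 0.8 kcal/mol, which counts as about the same, both in electronic energy in the gas phase. Third shift: set against B3LYP-D3(BJ)/def2-SVP, PBE0-D3(BJ)/def2-TZVP//B3LYP-D3(BJ)/def2-SVP lowers the barrier, counted from the reactant at its lowest located minimum, by 1.7 kcal/mol, both in electronic energy in the gas phase.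

Two media come last, each in two continuum models. Going from the gas phase to a conductor-like polarizable continuum model of acetonitrile at B3LYP-D3(BJ)/def2-SVP, in electronic energy, moves the barrier, counted from the reactant at its lowest located minimum, by 0.1 kcal/mol, which counts as about the same. Going from the gas phase to the SMD (solvation model based on density) continuum model of acetonitrile at B3LYP-D3(BJ)/def2-SVP, in electronic energy, moves the barrier, counted from the reactant at its lowest located minimum, by 0.1 kcal/mol, which counts as about the same. Then the second medium. Going from the gas phase to a conductor-like polarizable continuum model of toluene at B3LYP-D3(BJ)/def2-SVP, in electronic energy, moves the barrier, counted from the reactant at its lowest located minimum, by 0.1 kcal/mol, which counts as about the same. Going from the gas phase to the SMD (solvation model based on density) continuum model of toluene at B3LYP-D3(BJ)/def2-SVP, in electronic energy, moves the barrier, counted from the reactant at its lowest located minimum, by 0.3 kcal/mol, which counts as about the same.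

The path ends at the neutral ring. The closure shows a reaction energy of -53.6 kcal/mol in electronic energy between the minima at the two ends of the path at ωB97M-V/def2-TZVP//B3LYP-D3(BJ)/def2-SVP in the gas phase. The same closure shows a reaction energy of -46.3 kcal/mol in electronic energy between the minima at the two ends of the path at B3LYP-D3(BJ)/def2-SVP in the gas phase.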